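`[H]/N=C1/[N:8](/[CH:5]=[N:4]/C)[CH2:6]1`

Next to N8 sits a ring carbon bearing an exocyclic double bond to a nitrogen with one hydrogen, and on N4 sits a methyl group: `[H]/N=C1/[N:8](/[CH:5]=[N:4]/C)[CH2:6]1>>[H]/N=C1/[N:8]=[CH:5][N:4](C)[CH2:6]1`. The bonds that change in this step: a carbon-nitrogen bond forms, a carbon-nitrogen bond breaks, a carbon-nitrogen single bond becomes a double bond and a carbon-nitrogen double bond becomes a single bond; the members of its class, steps that start from one molecule, drawn from two public data sets and recomputed here, share this pattern. Of a structure only the changing bonds, and which of them have an atom in common, decide on membership; 9 non-hydrogen atoms is the largest member's size. The starting molecule is a three-membered ring of N8, C6 and that carbon, with C6 a methylene carbon bonded to both. Outside the ring, N8 carries C5, a carbon with one hydrogen, and C5 is double-bonded to N4. N8 has three single bonds and no hydrogen. C6-N8 breaks and C6-N4 forms, and the methylene carbon passes from one end of the chain N8, C5, N4 to the other. C5-N8 rises to a double bond. N4-C5 drops to a single bond. The product `[H]/N=C1\[CH2:6][N:4](C)[CH:5]=[N:8]1` is a five-membered ring of N8, C5, N4, C6 and the carbon with the exocyclic double bond. N4 now bears three single bonds, to C5, C6 and the methyl group, and C6 sits between N4 and that ring carbon, while N8 has two neighbours, C5 and the same ring carbon. On geometries from B3LYP-D3(BJ)/def2-SVP throughout: electronic energies in the gas phase, with barriers from the minimum at the reactant end of the path. The barrier of this step: 39.1 kcal/mol at B3LYP/def2-SVP; 38.0 kcal/mol at B3LYP-D3(BJ)/def2-SVP; the move, -1.1 kcal/mol. That move has a median of 0.0 kcal/mol in its class (83 steps computed alike) and runs from -0.8 kcal/mol to +0.7 kcal/mol in eight of ten: this step lies under the lower end of that span. A small median move, 0.0 kcal/mol: the allowance is what to mind; for a next step of this class computed alike, add the class's median to its barrier at B3LYP/def2-SVP and allow 0.8 kcal/mol either way for the barrier at B3LYP-D3(BJ)/def2-SVP: of the steps counted, eight of ten or more bear that out. This step's own barriers, 39.1 kcal/mol at B3LYP/def2-SVP and 38.0 kcal/mol at B3LYP-D3(BJ)/def2-SVP, differ by 1.1 kcal/mol; the class's median added gives a sum of 39.1 kcal/mol, 1.1 kcal/mol away: outside the allowance. The 83 steps counted include this step.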